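Which bonds have to be made and broken in the step `Fc1cccc([C@@H:5]2[CH2:8][C@@H:9]3[CH:10]=[CH:2][C@H:1]2[CH:4]=[CH:7]3)c1>>Fc1cccc([CH:5]=[CH2:8])c1.[cH:9]1[cH:10][cH:2][cH:1][cH:4][cH:7]1`, and what does each side hold?

The step drawn here, read from left to right, is a retro-Diels-Alder loss of an alkene from a bicyclooctadiene to an arene.

Two bonds break, C9-C8 and C1-C5, and no pair of atoms is bonded on the product side that is unbonded on the reactant side. The reactant, `Fc1cccc([C@@H:5]2[CH2:8][C@H:9]3[CH:7]=[CH:4][C@@H:1]2[CH:2]=[CH:10]3)c1`, is a single bicyclic molecule. Its bridgehead carbons C9 and C1 are joined by three bridges: C10-C2 and C4-C7, each drawn as a double bond, and C5-C8, drawn as a single bond. The two breaking bonds are the ones that tie the C5-C8 bridge to the bridgeheads.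

The product side holds two molecules. C5-C8 rises to a double bond and becomes the vinyl group of `C=Cc1cccc(F)c1`, a styrene with fluorine meta to that vinyl group. The six carbons C9, C10, C2, C1, C4 and C7 make up the ring of the second molecule, benzene, `[cH:9]1[cH:10][cH:2][cH:1][cH:4][cH:7]1`. In that ring, C9-C10, C9-C7, C2-C1 and C1-C4, drawn single in the reactant, are arene bonds, and so are C10-C2 and C4-C7, drawn double in the reactant.

At the reacting atoms, C5 carries the fluorophenyl ring and one hydrogen, C8 is a methylene carbon with two hydrogens, and C9 and C1 carry one hydrogen each. The reactant is drawn with three stereocentres, C5, C9 and C1, and the products are drawn with none.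

Both reaction energies are taken between the separate, relaxed molecules of the two sides, the reactant side's energy being taken off the product side's; in this class one molecule becomes two; everything here is at B3LYP-D3(BJ)/def2-SVP in the gas phase, the geometries and harmonic frequencies too. The correction of this step is -3.5 kcal/mol: its reaction energy is -8.6 kcal/mol in electronic energy and -12.1 kcal/mol with zero-point energy. The correction is a change in zero-point energy, the energy that every vibration keeps even at absolute zero: two molecules made from one have fewer vibrations together than the one had. Over 8,144 computed steps of every class in which one molecule becomes two (up to 24 non-hydrogen atoms), the correction has a median of -3.8 kcal/mol, and four in five lie between -5.0 kcal/mol and -2.4 kcal/mol; for any such step of a class not counted here: take 3.8 kcal/mol off its electronic reaction energy; margin 1.4 kcal/mol. For the 149 steps counted in this class alone the correction has a median of -4.4 kcal/mol and spans -4.9 kcal/mol to -3.6 kcal/mol in four cases of five; this step's own correction lies over that range. With the class known, take 4.4 kcal/mol off a further step's electronic reaction energy to get the one with zero-point energy, with a margin of 0.8 kcal/mol, as far as that range reaches from the median; the two margins come from how far the corrections scatter; the error of the level itself is in neither. Here the rule by the count of molecules yields -12.4 kcal/mol and the calculation -12.1 kcal/mol: a gap of 0.3 kcal/mol, inside that rule's margin of 1.4 kcal/mol. Worked with the class's median, -8.6 kcal/mol less 4.4 kcal/mol comes to -13.0 kcal/mol, 0.9 kcal/mol from the computed -12.1 kcal/mol, outside the class's margin of 0.8 kcal/mol; on this step the rule by the count of molecules is the closer of the two.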